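`FC(F)(F)[C:2]1=[CH:3][C@@H:7](C2CC2)[O:1]1>>FC(F)(F)[C:2](/[CH:3]=[CH:7]/C1CC1)=[O:1]`

`COC[C@@H:7]1[CH:3]=[C:2](C(F)(F)F)[O:1]1>>COC/[CH:7]=[CH:3]/[C:2](C(F)(F)F)=[O:1]`

As drawn, from left to right, either reaction is a four-electron ring opening of a 2H-oxete.

The single change is the group on C7: the cyclopropyl member carries a cyclopropyl ring there, joined through one of its carbons, and the methoxymethyl member carries a methoxymethyl group, joined through its methylene carbon. Each reactant is a four-membered ring of one oxygen and three carbons. Around that ring run O1, C2, C3 and C7: C2 carries the trifluoromethyl group and is doubly bonded to C3, C3 carries a hydrogen, and C7 is a stereocentre carrying a hydrogen and the changed group, with its bond to O1 closing the ring. In both reactions one bond breaks, O1-C7, and the ring opens. No bond forms between atoms that were apart. O1-C2 rises to a double bond, C3-C7 rises to a double bond, and C2-C3 drops to a single bond. The changed group sits directly on a reacting atom, the carbon that loses its bond to oxygen, and its own bonds are drawn alike on both sides. Each product is an open-chain trifluoromethyl ketone with C2 as the carbonyl carbon, and the alkene is drawn trans, with the group on C7 opposite C2.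

Every barrier below is an electronic energy in the gas phase; each structure is the one optimised at B3LYP-D3(BJ)/def2-SVP, whatever the level of its energy; at 1.0 kcal/mol or less a gap counts as too close to call; the zero of both barriers is the reactant at its lowest located minimum. At M06-2X/def2-TZVP the barrier is 22.4 kcal/mol for the cyclopropyl member and 27.5 kcal/mol for the methoxymethyl member: the two lie 5.1 kcal/mol apart, and the cyclopropyl member has the lower barrier. At ωB97M-V/def2-TZVP the calculation gives 20.4 kcal/mol for the cyclopropyl member and 24.7 kcal/mol for the methoxymethyl member: the cyclopropyl member has the lower barrier, by 4.3 kcal/mol. The barriers move by -2.0 kcal/mol for the cyclopropyl member and by -2.8 kcal/mol for the methoxymethyl member between M06-2X/def2-TZVP and ωB97M-V/def2-TZVP; with its sign, as the methoxymethyl member's barrier less the cyclopropyl member's, the gap reads +5.1 kcal/mol and then +4.3 kcal/mol: a move of 0.8 kcal/mol. For the 368 pairs counted in this class, which 264 reactions make up, barriers move by 2.6 kcal/mol in the median, gaps by 0.2 kcal/mol, each taken without its sign; in eight of ten pairs the gap moves by 0.4 kcal/mol at most; where the gap is called at M06-2X/def2-TZVP, in 296 pairs, the order holds at ωB97M-V/def2-TZVP in 288, turns in none and is too close to call in 8; this pair is among those counted. With a further pair of the class in view, the gap at M06-2X/def2-TZVP carries over to ωB97M-V/def2-TZVP as it is, within 0.4 kcal/mol in eight cases of ten; the barriers themselves move at least twice as far: 2.6 kcal/mol in the median against 0.2 kcal/mol; these numbers are on the change of level alone, not on how true either level is. This pair's own move of the gap, 0.8 kcal/mol, lies beyond the 0.4 kcal/mol that covers eight cases of ten; and the order stands: the lower barrier is the cyclopropyl member's at M06-2X/def2-TZVP and at ωB97M-V/def2-TZVP.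

How often such an estimate holds was counted on some computed cases of the class; for further cases it may hold less often.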